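`Br/[CH:3]=[CH:6]/[O:9][CH2:2][C:5]#[CH:4]`

We read the drawing outward from C3: in `Br/[CH:3]=[CH:6]/[O:9][CH2:2][C:5]#[CH:4]>>Br[C@H:3]([CH:4]=[C:5]=[CH2:2])[CH:6]=[O:9]` a bromine sits on C3, and in `CCOC(=O)/[CH:3]=[CH:6]/[O:9][CH2:2][C:5]#[CH:4]` an ethoxycarbonyl group sits in the same place. Everything else on the board stays the same in the two members. C3 is double-bonded to C6, C6 carries O9, O9 is tied to C2, and C2 leads through C5 to the terminal alkyne carbon C4. C3-C4 forms and O9-C2 breaks, and the reacting atoms make a ring of six atoms at the transition state. C6-O9 and C2-C5 rise to double bonds, C4-C5 drops from a triple to a double bond and C3-C6 drops to a single bond. The group we are changing therefore stands directly on an atom that gains a bond.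

What might one group on that atom do? The forecaster reasoned that the transition state should be polarized, with negative charge spreading onto C3. It reasoned that the ester carbonyl should delocalize this charge and so lower the barrier. Bromine was thought to do little for that charge. The forecaster thought that the conjugation of the ester in the reactant would weigh less than this delocalization. The forecaster expected the ethoxycarbonyl member to have the lower barrier, and it guessed a size for the gap.

The level is ωB97M-V/def2-TZVP//B3LYP-D3(BJ)/def2-SVP in the gas phase and the energies are given in electronic energy, unless something else is named; a barrier is counted from the reactant at its lowest located minimum. Now the barriers. The blind forecast that the ethoxycarbonyl member would have the lower barrier does not hold: the barrier in electronic energy above the reactant at its lowest located minimum at ωB97M-V/def2-TZVP//B3LYP-D3(BJ)/def2-SVP in the gas phase for the ethoxycarbonyl member, 34.7 kcal/mol, is higher than that for the bromo member, 30.5 kcal/mol. As for the gap between the two members, the barrier in electronic energy above the reactant at its lowest located minimum at ωB97M-V/def2-TZVP//B3LYP-D3(BJ)/def2-SVP in the gas phase of the bromo member lies 4.2 kcal/mol below that of the ethoxycarbonyl member. The blind forecast of 3.0 kcal/mol for the gap by which the ethoxycarbonyl member would lie below the other, both barriers taken in electronic energy above the reactant at its lowest located minimum at ωB97M-V/def2-TZVP//B3LYP-D3(BJ)/def2-SVP in the gas phase, came out 7.2 kcal/mol too large.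

We now look at each transition state in turn. The group stands on C3. The bonds to ask about are C3-C4 and O9-C2, along with the charges on C3, C4, O9 and C2. Charges are IAO charges and bond orders are Wiberg bond orders in the IAO basis, at B3LYP-D3(BJ)/def2-SVP. Setting the two saddle points side by side, the two members are about the same in the mean share of their change in bond order that the two forming and breaking bonds have made, the charge on C3, the charge on O9, the charge on C2, the charge on C4 and the synchronicity, all at the transition state. On the position along the path, the transition state is early in both members.

Where does the step end? In each product C3 holds its group, the aldehyde carbon C6 and the allene carbon C4. For these two products, the reaction energy in electronic energy between the separate, relaxed molecules of the two sides at ωB97M-V/def2-TZVP//B3LYP-D3(BJ)/def2-SVP in the gas phase for the bromo member, -24.4 kcal/mol, is lower than that for the ethoxycarbonyl member, -15.7 kcal/mol.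

One more look at the barriers, this time from the calculation that built the geometries: the barrier in electronic energy above the reactant at its lowest located minimum at B3LYP-D3(BJ)/def2-SVP in the gas phase for the ethoxycarbonyl member, 30.2 kcal/mol, is higher than that for the bromo member, 26.0 kcal/mol.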